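In `FC(F)[CH2:3][OH:5].CCC[N:1]=[C:9](C)C>>FC(F)[CH:3]=[O:5].CCC[NH:1][CH:9](C)C`, H3-C3 breaks and O5-H5 breaks, and H3-C9 forms and H5-N1 forms. H3 moves from C3 to C9, and H5 moves from O5 to N1. C3-O5 rises to a double bond, and C9-N1 drops to a single bond. The alcohol carbon C3 bears the difluoromethyl group; the imine carbon C9 bears two methyl groups, and N1 bears a propyl group. The step drawn here, read from left to right, is an uncatalysed transfer of two hydrogens from an alcohol to an imine.

The drawing leaves the energy open. How high does the saddle point of this step stand, and is that height one number or several? Which kind of energy is being quoted, and what does each choice do to the figure? Does each kind move it the same way?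

For what follows, unless something else is named, barriers are counted from the separated molecules and given in electronic energy, in the gas phase, at ωB97M-V/def2-TZVP//B3LYP-D3(BJ)/def2-SVP. The starting figure for this saddle point is a barrier that comes to 25.3 kcal/mol above the separated molecules, in electronic energy at ωB97M-V/def2-TZVP//B3LYP-D3(BJ)/def2-SVP in the gas phase.

What does the zero-point energy contribute? Next comes a barrier that comes to 24.6 kcal/mol above the separated molecules, in electronic energy with zero-point energy at ωB97M-V/def2-TZVP//B3LYP-D3(BJ)/def2-SVP in the gas phase. Going from electronic energy to electronic energy with zero-point energy at B3LYP-D3(BJ)/def2-SVP in the gas phase moves the barrier, counted from the separated molecules, by 0.7 kcal/mol: the two values count as about the same.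

Where does the enthalpy place the same saddle point? The computed value is a barrier that comes to 24.0 kcal/mol above the separated molecules, in enthalpy at ωB97M-V/def2-TZVP//B3LYP-D3(BJ)/def2-SVP in the gas phase. Going from electronic energy to enthalpy at B3LYP-D3(BJ)/def2-SVP in the gas phase lowers the barrier, counted from the separated molecules, by 1.3 kcal/mol.

Free energy is the next kind. The free energy of activation is the difference in Gibbs free energy between the transition state and the reactants in their standard state, the quantity that enters a rate constant in transition state theory. For this saddle point the calculation arrives at a barrier that comes to 37.5 kcal/mol above the separated molecules, in free energy (harmonic, 1 atm) at ωB97M-V/def2-TZVP//B3LYP-D3(BJ)/def2-SVP in the gas phase. Going from electronic energy to free energy (harmonic, 1 atm) at B3LYP-D3(BJ)/def2-SVP in the gas phase raises the barrier, counted from the separated molecules, by 12.2 kcal/mol.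

The treatment of the low vibrational modes is a further choice inside that quantity. How far does it move the figure? Here the saddle point carries a barrier that comes to 38.2 kcal/mol above the separated molecules, in free energy (low modes after Grimme, 1 atm) at ωB97M-V/def2-TZVP//B3LYP-D3(BJ)/def2-SVP in the gas phase. Going from electronic energy to free energy (low modes after Grimme, 1 atm) at B3LYP-D3(BJ)/def2-SVP in the gas phase raises the barrier, counted from the separated molecules, by 12.9 kcal/mol.

The standard state remains. What happens when the reference concentration changes? The harmonic treatment then yields a barrier that comes to 35.6 kcal/mol above the separated molecules, in free energy (harmonic, 1 M) at ωB97M-V/def2-TZVP//B3LYP-D3(BJ)/def2-SVP in the gas phase. For the other treatment of the low modes, the figure is a barrier that comes to 36.4 kcal/mol above the separated molecules, in free energy (low modes after Grimme, 1 M) at ωB97M-V/def2-TZVP//B3LYP-D3(BJ)/def2-SVP in the gas phase.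

Where does the step lead? The path shows a reaction energy that comes to 14.3 kcal/mol between the minima at the two ends of the path, in electronic energy at B3LYP-D3(BJ)/def2-SVP in the gas phase. The step ends with a reaction energy that comes to 13.6 kcal/mol between the minima at the two ends of the path, in electronic energy at ωB97M-V/def2-TZVP//B3LYP-D3(BJ)/def2-SVP in the gas phase.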